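The bonds to track in `C[S@:4](=O)C1OCCO1.C1CC1[C:5](=[O:7])[O:2][OH:3]>>C[S:4](=O)(C1OCCO1)=[O:3].C1CC1[C:5]([OH:7])=[O:2]`: S4-O3 forms, H3-O7 forms, O3-H3 breaks and O3-O2 breaks. Reading the drawing atom by atom helps. O3 is the terminal oxygen of the peroxide unit of the peracid, joined to O2 and carrying H3. On the right, O3 sits on S4 as a new oxygen of the sulfone. H3 ends up on O7, which is drawn double to C5 on the left. In the peracid part, C5-O7 drops to a single bond and O2-C5 rises to a double bond. The acid on the right therefore has O2 as its carbonyl oxygen and O7 as its hydroxyl oxygen.

The rest stays as drawn. S4 carries a methyl group, its own oxygen and a carbon of a five-membered ring that holds two oxygens. C5 bears a three-membered carbon ring.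

The step drawn here, read from left to right, is an oxidation of a sulfoxide to a sulfone by a peracid. The barrier is computed for the neutral sulfoxide and the neutral peracid in the gas phase, so it gives no rate, and this step alone does not show how a sulfoxide compares with its sulfide.

The saddle point and the minima on both sides were optimised at B3LYP-D3(BJ)/def2-SVP, and every other level in these notes is a single point on those geometries. How high is the barrier at the level that found the saddle point? What does each of the other levels make of the same saddle point? How far does each of those numbers stand from the first one?

One convention for these notes: energies are given in electronic energy at B3LYP-D3(BJ)/def2-SVP in the gas phase and a barrier is counted from the separated molecules, unless something else is named. Start with the geometry's own level, where the saddle point carries a 3.5 kcal/mol barrier above the separated molecules, in electronic energy at B3LYP-D3(BJ)/def2-SVP in the gas phase. One single point swaps the basis set and keeps the functional, and it gives a 2.1 kcal/mol barrier above the separated molecules, in electronic energy at B3LYP-D3(BJ)/6-31G(d)//B3LYP-D3(BJ)/def2-SVP in the gas phase. Keeping that basis set and swapping the functional gives a 17.6 kcal/mol barrier above the separated molecules, in electronic energy at M06-2X/6-31G(d)//B3LYP-D3(BJ)/def2-SVP in the gas phase. The last single point swaps both, and there the saddle point carries a 15.9 kcal/mol barrier above the separated molecules, in electronic energy at ωB97X-D/def2-TZVP//B3LYP-D3(BJ)/def2-SVP in the gas phase.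

On to the reaction energies, in the same sequence of levels. The step as drawn comes out with a reaction energy that comes to -51.5 kcal/mol between the separate, relaxed molecules of the two sides, in electronic energy at B3LYP-D3(BJ)/def2-SVP in the gas phase. The basis-set swap gives a reaction energy that comes to -54.4 kcal/mol between the separate, relaxed molecules of the two sides, in electronic energy at B3LYP-D3(BJ)/6-31G(d)//B3LYP-D3(BJ)/def2-SVP in the gas phase. The functional swap gives a reaction energy that comes to -55.9 kcal/mol between the separate, relaxed molecules of the two sides, in electronic energy at M06-2X/6-31G(d)//B3LYP-D3(BJ)/def2-SVP in the gas phase. The single point that swaps both gives a reaction energy that comes to -70.2 kcal/mol between the separate, relaxed molecules of the two sides, in electronic energy at ωB97X-D/def2-TZVP//B3LYP-D3(BJ)/def2-SVP in the gas phase.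

Now the shifts in the barrier, again in that sequence. For the basis-set swap, set against B3LYP-D3(BJ)/def2-SVP, B3LYP-D3(BJ)/6-31G(d)//B3LYP-D3(BJ)/def2-SVP lowers the barrier, counted from the separated molecules, by 1.4 kcal/mol; both barriers are in electronic energy in the gas phase. For the functional swap, set against B3LYP-D3(BJ)/def2-SVP, M06-2X/6-31G(d)//B3LYP-D3(BJ)/def2-SVP raises the barrier, counted from the separated molecules, by 14.1 kcal/mol; both barriers are in electronic energy in the gas phase. For the single point that swaps both, set against B3LYP-D3(BJ)/def2-SVP, ωB97X-D/def2-TZVP//B3LYP-D3(BJ)/def2-SVP raises the barrier, counted from the separated molecules, by 12.4 kcal/mol; both barriers are in electronic energy in the gas phase.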